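The hydroxymethyl member: `C/[CH:8]=[CH:2]\CO.C[C:7](=[O:1])[O:5][OH:6]>>C[C@H:8]1[C@@H:2](CO)[O:6]1.C[C:7]([OH:1])=[O:5]`

The methoxy member: `CO/[CH:2]=[CH:8]\C.C[C:7](=[O:1])[O:5][OH:6]>>CO[C@@H:2]1[C@H:8](C)[O:6]1.C[C:7]([OH:1])=[O:5]`

Each of the two reactions drawn here, read from left to right, is an epoxidation of an alkene by a peracid (the Prilezhaev reaction).

Both reactions use the same oxidant, peracetic acid, and the same set of reacting atoms. In the peracid, C7 carries a methyl group, a double bond to O1 and a single bond to O5; O5 is joined to O6, and O6 holds H6. The alkene carbons are C2 and C8, and C8 carries a methyl group in both reactions. O6 goes over to the alkene: C8-O6 and C2-O6 form, and O6-O5 and O6-H6 break. H6 moves to O1, where the new bond H6-O1 forms. C8-C2 drops to a single bond, C7-O1 drops to a single bond, and O5-C7 rises to a double bond.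

The one group that is changed sits directly on C2, an atom that gains a bond. The hydroxymethyl member is an allylic alcohol: a methylene carbon stands on C2 and carries the hydroxyl group. The methoxy member is an enol ether: an oxygen stands on C2 and carries a methyl group. The products are acetic acid, from the peracid, and an epoxide whose three-membered ring is made of C2, C8 and O6.

The geometries come from the gas phase for both media; the two barriers have one kind of zero: the separated molecules; two barriers that lie 1.0 kcal/mol or less apart count as too close to call; the barriers are told in electronic energy, all of them at B3LYP-D3(BJ)/def2-SVP.

The barriers in the gas phase are 6.3 kcal/mol for the hydroxymethyl member and 5.7 kcal/mol for the methoxy member, a gap of 0.6 kcal/mol: too close to call.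

For the hydroxymethyl member the barrier in a conductor-like polarizable continuum model of acetonitrile is 6.5 kcal/mol, for the methoxy member it is 4.7 kcal/mol: the methoxy member has the lower one, by 1.8 kcal/mol.

Between the gas phase and the conductor-like model of acetonitrile the two barriers move by +0.2 kcal/mol (the hydroxymethyl member) and -1.0 kcal/mol (the methoxy member); taken as the methoxy member's barrier less the hydroxymethyl member's, the gap is -0.6 kcal/mol in the gas phase and -1.8 kcal/mol in the conductor-like model of acetonitrile, a move of 1.2 kcal/mol.

Over 539 counted pairs, made of 397 reactions of this class, a barrier's move has a median size of 1.7 kcal/mol, a gap's move one of 0.5 kcal/mol, and eight of ten gaps move by no more than 1.3 kcal/mol; the order that is called in the gas phase, in 380 pairs, stands in the conductor-like model of acetonitrile in 320, is turned round in 3 and is too close to call in 57; this pair is among those counted.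

For a further pair of this class, the gap in the gas phase carries over to the conductor-like model of acetonitrile as it is, within 1.3 kcal/mol in eight cases of ten; against a gap's 0.5 kcal/mol, a barrier's own median move is 1.7 kcal/mol: twice as much or more; these numbers leave aside how near the continuum model comes to the truth.

For this pair the gap's move is 1.2 kcal/mol: within the 1.3 kcal/mol of eight in ten; in the gas phase the two are too close to call; in the conductor-like model of acetonitrile the methoxy member has the lower barrier.

How often such an estimate holds was counted on some computed cases of the class; for further cases it may hold less often.

B3LYP-D3(BJ)/def2-SVP puts the gas-phase barriers too low. On the same geometries ωB97M-V/def2-TZVP gives gas-phase barriers of 18.8 kcal/mol for the hydroxymethyl member and 18.4 kcal/mol for the methoxy member, though it may overshoot there.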